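Take the step as drawn: `CC(=O)/[CH:5]=[N+:2](/C)[O-:1].FC(F)(F)OC[C:8]#[CH:3]>>CC(=O)[C@H:5]1[N:2](C)[O:1][C:8](COC(F)(F)F)=[CH:3]1`. What sits on the reacting atoms? C5 bears the acetyl group and one hydrogen and is double-bonded to N2, and N2 carries a methyl group and the negatively charged O1. In the other molecule, C3 is the terminal alkyne carbon with its hydrogen, and C8 bears a methylene group tied to the trifluoromethoxy oxygen. What has to change? C5-C3 forms, O1-C8 forms, C5-N2 drops to a single bond and C3-C8 drops to a double bond, so a ring of five atoms closes. As drawn, from left to right, this step is a 1,3-dipolar cycloaddition of a nitrone to an alkyne.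

What height should one look for from the structures alone? The forecaster reasoned that the acetyl group on C5 would make the nitrone electron-poor and widen the orbital gap to the alkyne. The forecaster judged that the ether substituent on the alkyne would withdraw electrons only weakly. It expected a barrier a little above that of an activated alkyne. And the energy of the whole step? The forecaster reasoned that two sigma bonds would replace two pi bonds, one from the alkyne and one from the nitrone. It expected the weak nitrogen-oxygen bond of the ring and the lost conjugation of the acetyl group to offset part of that gain. The forecaster concluded that the step would still run clearly downhill.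

A height means nothing until its terms are fixed: unless something else is named, an energy here is an electronic energy at ωB97M-V/def2-TZVP on geometries from B3LYP-D3(BJ)/def2-SVP in the gas phase and a barrier is counted from the separated molecules. The calculation arrives at a barrier that comes to 8.7 kcal/mol in electronic energy above the separated molecules at ωB97M-V/def2-TZVP//B3LYP-D3(BJ)/def2-SVP in the gas phase. On the climb itself, the blind forecast of 14.0 kcal/mol for the barrier in electronic energy above the separated molecules at ωB97M-V/def2-TZVP//B3LYP-D3(BJ)/def2-SVP in the gas phase was 5.3 kcal/mol too high.

Is a bare electronic energy enough? Zero-point motion enters with a barrier that comes to 9.4 kcal/mol in electronic energy with zero-point energy above the separated molecules at ωB97M-V/def2-TZVP//B3LYP-D3(BJ)/def2-SVP in the gas phase. Enthalpy brings a barrier that comes to 9.0 kcal/mol in enthalpy above the separated molecules at ωB97M-V/def2-TZVP//B3LYP-D3(BJ)/def2-SVP in the gas phase. Harmonic vibrations at the first standard state give a barrier that comes to 21.9 kcal/mol in free energy (harmonic, 1 atm) above the separated molecules at ωB97M-V/def2-TZVP//B3LYP-D3(BJ)/def2-SVP in the gas phase.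

How far can soft vibrations be trusted as harmonic? The treatment of low modes after Grimme places each vibration's entropy between that of a harmonic oscillator and that of a free rotor, closer to the rotor the softer the vibration, while zero-point energy and enthalpy stay harmonic. That treatment yields a barrier that comes to 23.0 kcal/mol in free energy (low modes after Grimme, 1 atm) above the separated molecules at ωB97M-V/def2-TZVP//B3LYP-D3(BJ)/def2-SVP in the gas phase.

What does the choice of standard state do? The harmonic treatment now stands at a barrier that comes to 20.0 kcal/mol in free energy (harmonic, 1 M) above the separated molecules at ωB97M-V/def2-TZVP//B3LYP-D3(BJ)/def2-SVP in the gas phase. The low-mode treatment stands at a barrier that comes to 21.2 kcal/mol in free energy (low modes after Grimme, 1 M) above the separated molecules at ωB97M-V/def2-TZVP//B3LYP-D3(BJ)/def2-SVP in the gas phase.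

How much rests on the level of theory? Level after level on the same structures (the saddle point and the minima on both sides, from B3LYP-D3(BJ)/def2-SVP), the barrier in electronic energy above the separated molecules in the gas phase reads 5.2 kcal/mol at B3LYP-D3(BJ)/def2-SVP, 8.0 kcal/mol at M06-2X/6-311+G(d,p), 9.5 kcal/mol at ωB97X-D/6-311+G(d,p) and 8.7 kcal/mol at ωB97M-V/def2-TZVP. Set against B3LYP-D3(BJ)/def2-SVP, M06-2X/6-311+G(d,p)//B3LYP-D3(BJ)/def2-SVP raises the barrier, counted from the separated molecules, by 2.8 kcal/mol; both barriers are in electronic energy in the gas phase. In the same way, set against B3LYP-D3(BJ)/def2-SVP, ωB97X-D/6-311+G(d,p)//B3LYP-D3(BJ)/def2-SVP raises the barrier, counted from the separated molecules, by 4.3 kcal/mol; both barriers are in electronic energy in the gas phase.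

Where does the step lead? The path closes with a -44.7 kcal/mol reaction energy in electronic energy between the minima at the two ends of the path at ωB97M-V/def2-TZVP//B3LYP-D3(BJ)/def2-SVP in the gas phase. The geometry's own level gives a -38.4 kcal/mol reaction energy in electronic energy between the minima at the two ends of the path at B3LYP-D3(BJ)/def2-SVP in the gas phase. The calculation also holds a -52.9 kcal/mol reaction energy in electronic energy between the separate, relaxed molecules of the two sides at ωB97M-V/def2-TZVP//B3LYP-D3(BJ)/def2-SVP in the gas phase. The blind forecast of -32.0 kcal/mol for the reaction energy in electronic energy between the separate, relaxed molecules of the two sides at ωB97M-V/def2-TZVP//B3LYP-D3(BJ)/def2-SVP in the gas phase was 20.9 kcal/mol too high.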